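`F[C:3]F.C[C:2](C)=[CH:6]C1CCCC1`

C3-C2 and C3-C6 are the bonds to make, and the drawing to read them from is `F[C:3]F.C[C:2](C)=[CH:6]C1CCCC1>>C[C:2]1(C)[C:3](F)(F)[C@H:6]1C1CCCC1`. The step drawn here, read from left to right, is an addition of a singlet carbene to an alkene (cyclopropanation). On the left stand two molecules. One is difluorocarbene, `F[C:3]F`: a single carbon, C3, carrying two fluorines and nothing else. The other is the alkene `C[C:2](C)=[CH:6]C1CCCC1`, with its double bond between C2 and C6. C2 carries two methyl groups. C6 carries one hydrogen and a cyclopentyl group, a five-membered carbon ring joined to C6 through one of its ring atoms. On the right stands a single molecule, `C[C:2]1(C)[C@H:6](C2CCCC2)[C:3]1(F)F`, a cyclopropane whose three ring atoms are C2, C3 and C6. C3 now has four bonds, two to fluorine and two new ones to C2 and C6. No bond is gone outright; C2-C6 drops to a single bond. In the product, C2 bears no hydrogen, with its two methyl groups and two ring bonds. C6 is the one ring carbon with a hydrogen, and the drawing gives it a defined configuration. The energies are electronic, in the gas phase; each reaction energy is taken between the separate, relaxed molecules of the two sides; one set of geometries, optimised at B3LYP-D3(BJ)/def2-SVP, serves both levels. For this step the calculation gives a reaction energy of -54.2 kcal/mol at M06-2X/def2-TZVP and of -51.2 kcal/mol at ωB97M-V/def2-TZVP; that is a shift of +3.0 kcal/mol. For this class (134 counted steps), the same change of level shifts the reaction energy by +2.9 kcal/mol in the median, by +2.3 kcal/mol to +3.4 kcal/mol in eight of ten; this step, one of those counted, lies inside that span. For a further step in this class, its reaction energy at M06-2X/def2-TZVP plus 2.9 kcal/mol stands for the one at ωB97M-V/def2-TZVP, allowing 0.6 kcal/mol, as far as that span reaches from the median; the margin is on the shift between the two levels alone, not on how accurate either level is. This step by the rule: -54.2 kcal/mol plus 2.9 kcal/mol comes to -51.3 kcal/mol, where ωB97M-V/def2-TZVP gives -51.2 kcal/mol; 0.1 kcal/mol apart, inside the margin.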